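A: The reactant `[O:7]=[C:3]1[CH:9]=[C:10](c2ncco2)[O:5][C:2]1=[O:8]` has a five-membered ring with two neighbouring carbonyl groups in it. C2 bears O8 and sits between O5 and C3. C3 bears O7 and is joined to C9. C10 carries the oxazolyl group, is double-bonded to C9 and closes the ring to O5.

B: And the step as drawn?

A: It is `c1coc([C:10]2=[CH:9][C:3](=[O:7])[C:2](=[O:8])[O:5]2)n1>>c1coc([C:10]([CH:9]=[C:3]=[O:7])=[O:5])n1.[C-:2]#[O+:8]`. As drawn, from left to right, this step is a loss of carbon monoxide from a furan-2,3-dione to an alpha-oxoketene.

B: Which bonds must change in that drawing?

A: O5-C2 breaks and C2-C3 breaks, so C2 leaves the ring with O8. O5-C10 rises to a double bond. C3-C9 rises to a double bond, C2-O8 rises to a triple bond, and C9-C10 drops to a single bond.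

B: What was made of this from the structures alone?

A: The blind forecaster expected the path to run in one stage, through a single transition state. The forecaster reasoned that C2-C3 would be the weakest ring bond because the dipoles of its two carbonyl carbons would repel. The forecaster expected C2-C3 to stretch before O5-C2, which was thought to keep partial double-bond character.

B: And the place of the transition state, and its height?

A: The forecaster judged that the step would be electronically uphill, so the transition state should sit centrally on the path. The forecaster concluded that the barrier should be the one typical of ring fragmentations of dicarbonyl heterocycles.

B: Then on to the calculation. On what footing do its numbers stand?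

A: Throughout, energies are given in electronic energy at B3LYP-D3(BJ)/def2-SVP in the gas phase, unless something else is named, and a barrier is counted from the minimum at the reactant end of the path. For the bonds, bond orders are Wiberg bond orders in the IAO basis.

B: How high is the climb?

A: The computed path has a barrier of 25.4 kcal/mol in electronic energy above the minimum at the reactant end of the path at B3LYP-D3(BJ)/def2-SVP in the gas phase. Beside it stands a barrier of 25.0 kcal/mol in electronic energy above the minimum at the reactant end of the path at ωB97M-V/def2-TZVP//B3LYP-D3(BJ)/def2-SVP in the gas phase. The blind forecast of 31.0 kcal/mol for the barrier in electronic energy above the minimum at the reactant end of the path at B3LYP-D3(BJ)/def2-SVP in the gas phase came out 5.6 kcal/mol too high.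

B: Where does the transition state lie?

A: The transition state comes at 46% of the stretch of the path in which the bonds change. The blind forecast that the transition state would be central does not hold: judged by how far the bond changes have come, the transition state is late.

B: Do O5-C2 and C2-C3 change together or one after the other?

A: The forecast that C2-C3 would change before O5-C2 along the path does not hold: along the path O5-C2 changes before C2-C3. O5-C2 is half changed at 25% of the stretch of the path in which the bonds change, and C2-C3 is half changed at 43% of that stretch.

B: What of the shape of the profile?

A: The blind forecast that the path would run in one stage holds: the path has a single stage.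

B: Walk me along it, with C2 in view.

A: Watch C2, with O5-C2 and C2-C3: at 49% of the stretch of the path in which the bonds change the electronic energy at B3LYP-D3(BJ)/def2-SVP in the gas phase is 25.3 kcal/mol above the minimum at the reactant end of the path, with O5-C2 at 2.09 Å (bond order 0.23), C2-C3 at 2.07 Å (0.36).

B: And then, for the same atom?

A: Then at 98% of that stretch the energy is 18.9 kcal/mol, with O5-C2 at 2.48 Å (bond order 0.07), C2-C3 at 2.69 Å (0.05). At 98% of that stretch the path is not yet at its end: the energy there lies 3.5 kcal/mol above the minimum at the product end of the path. The calculation gives a reaction energy in electronic energy between the minima at the two ends of the path at B3LYP-D3(BJ)/def2-SVP in the gas phase that comes to 15.4 kcal/mol.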